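`[Rh+2:3]<-1<-2<-3<-4(<-[n:2]5c(-c6cccc([cH:4]6)N6CCNC(=O)N6)cccc5)(<-[cH]5[cH]4[cH]3[cH]1[cH-]52)[O:1]C(C)=[O:5]`

Much holds still across this step: the cyclopentadienyl ring stays on Rh3, N2 of the pyridine stays on Rh3, and O1 stays on Rh3 too. The aryl ring keeps its pyridine and its cyclic urea, with C4 lying between the carbons that carry them. Here is the step: `[Rh+2:3]<-1<-2<-3<-4(<-[n:2]5c(-c6cccc([cH:4]6)N6CCNC(=O)N6)cccc5)(<-[cH]5[cH]4[cH]3[cH]1[cH-]52)[O:1]C(C)=[O:5]>>[Rh+2:3]<-1<-2<-3<-4<-5(<-[cH]6[cH]2[cH]5[cH]3[cH-]64)(<-[O:1]=C([OH:5])C)[c:4]2c(-c3cccc[n:2]31)cccc2N1NC(=O)NCC1`

The ligands of Rh3 at the start include cyclopentadienyl and acetate, and N2 sits on the metal beside them. The acetate holds on through O1, and O5 hangs free. Though it is not drawn, at the start C4 is in contact with Rh3. What happens here is a carbon-hydrogen cleavage at rhodium in which a bound carboxylate takes the hydrogen. By the drawing, Rh3-C4 and H4-O5 form, and C4-H4 breaks. The neural network potential OrbMol v2 provided both geometries and energies.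

The forecaster worked with the drawing, the kind of step and a note on the starting form, and no number. It took the cationic rhodium under an unsubstituted cyclopentadienyl ring for a quite electrophilic centre, with O5 of the acetate free to act as an internal base. With N2 anchoring the aryl ring and the arene already against the metal, it reasoned that most of the cost of opening the acetate and bringing up the arene had been paid before the counted minimum, which pointed to a small barrier. It pictured metal attack at C4 and proton transfer to O5 happening together in a cyclic arrangement, helped by the hydrazine-type ring nitrogen feeding electron density into the arene. Against that, it saw C4 wedged between its two substituted neighbours, and it judged that the twisting forced against the cyclopentadienyl ring should add a little to the cost. It also thought the gas-phase cation left the acetate a good base, and it placed the saddle point fairly late for the metal-carbon bond, with the proton roughly midway to O5 but somewhat nearer carbon.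

Now the calculation, starting with the hydrogen as it travels from C4 to O5. C4-H4 is 1.09 Å at the outset and 1.34 Å at the top. The guess of 1.36 Å for C4-H4 in the transition structure ended up 0.02 Å too long. H4-O5 runs from 1.28 Å at the top to 0.99 Å at the finish, and the angle C4-H4-O5 measures 176° at the top. By these lengths the proton sits slightly nearer O5 at the top, so the guess that it would be nearer carbon did not hold. On the metal side, follow the new bond. Rh3-C4 passes from 2.36 Å at the outset to 2.16 Å at the top and to 2.07 Å at the finish. On Rh3-C4 at the saddle the forecaster named 2.17 Å, which is 0.01 Å too long. Rh3-O1 runs from 2.04 Å through 2.09 Å at the top to 2.15 Å. At the top the angle O1-Rh3-C4 comes to 96°, and at the top the angle N2-Rh3-C4 is 78°, at the finish 80°. At the finish, N2 and C4 hold Rh3 in a chelate, and an acetic acid sits on the metal through O1.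

OrbMol v2 approximates ωB97M-V/def2-TZVPD; a small network trained at that level on similar steps corrected the electronic energies. The complex holds one positive charge overall, and the counterion was left out. Numbers mean gas-phase electronic energy, counted from the starting form. The step has to clear a 10.8 kcal/mol barrier. The barrier is that of one initial conformer. On the barrier the forecaster named 8.0 kcal/mol, which is 2.8 kcal/mol too low. Opening the carboxylate chelate comes before this step and is not in the barrier. The end minus the start comes to 0.5 kcal/mol, and the two count as level. One caution for your own reading of these figures: electronic energies include no zero-point energy, and a hydrogen moves in this step.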